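`O=C1CC[N+:5](=[CH2:9])[N-:6]1.COC(OC)[CH:7]=[CH2:8]>>COC(OC)[C@@H:7]1[N:6]2C(=O)CC[N:5]2[CH2:9][CH2:8]1`

`O=C1CC[N+:5](=[CH2:9])[N-:6]1.CN(C)C(=O)[CH:7]=[CH2:8]>>CN(C)C(=O)[C@H:7]1[N:6]2C(=O)CC[N:5]2[CH2:9][CH2:8]1`

One class holds both reactions shown: taken from left to right as drawn, either one is a 1,3-dipolar cycloaddition of an azomethine imine to an alkene.

The one change between the two drawings is the group on C7: the dimethoxymethyl member has a carbon bearing two methoxy groups there, and the dimethylcarbamoyl member has a carbonyl carbon bearing a dimethylamino group. On the left-hand side of each reaction stand two molecules. One is common to both members: a five-membered ring of N5, N6, a carbonyl carbon and two methylene carbons, with N5 positively charged and double-bonded to the methylene carbon C9 outside the ring, and N6 negatively charged. The other is the alkene, with C7 double-bonded to the terminal carbon C8. On the right-hand side stands one molecule with two five-membered rings that share N5 and N6. C9-C8 and N6-C7 form, and these two new bonds close the second ring, made of N5, N6, C7, C8 and C9. C9-N5 drops to a single bond, C8-C7 drops to a single bond, and the charges on N5 and N6 are gone. The changed group stands directly on C7, an atom whose bonds change: on the left-hand side at the substituted end of the alkene, on the right-hand side on the ring carbon bonded to N6.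

What is compared throughout is the electronic reaction energy at B3LYP-D3(BJ)/def2-SVP; reactants and products keep their gas-phase structures, and the solvent model is applied to these in a single-point calculation; which member has the lower, that is the more negative, reaction energy is said only for differences above 1.0 kcal/mol; either member's reaction energy is a difference between the separate, relaxed molecules of the two sides: right-hand side less left-hand side. The dimethoxymethyl member has a reaction energy of -47.9 kcal/mol in the gas phase, the dimethylcarbamoyl member one of -45.8 kcal/mol; the dimethoxymethyl member's reaction energy is the lower of the two, by 2.1 kcal/mol. In a conductor-like polarizable continuum model of acetonitrile the reaction energy of the dimethoxymethyl member is -39.8 kcal/mol and that of the dimethylcarbamoyl member -36.2 kcal/mol; the two differ by 3.6 kcal/mol, with the dimethoxymethyl member the lower. The difference, the dimethylcarbamoyl member's reaction energy less the dimethoxymethyl member's, is itself a reaction energy: that of a formal exchange, the dimethylcarbamoyl member's reaction run forwards and the dimethoxymethyl member's run backwards. Between the gas phase and the conductor-like model of acetonitrile the shifts in reaction energy are +8.1 kcal/mol for the dimethoxymethyl member, +9.6 kcal/mol for the dimethylcarbamoyl member; the difference was +2.1 kcal/mol and becomes +3.6 kcal/mol: a change of 1.5 kcal/mol. For this class the count runs over 288 pairs, which draw on 303 reactions: the median shift of a reaction energy is 5.5 kcal/mol in size, the median change of a difference 0.8 kcal/mol; eight in ten differences change by 1.6 kcal/mol or less; a lower member is named in the gas phase in 200 pairs; in the conductor-like model of acetonitrile that member stays lower in 165, gives way in 3, and the call is too close in 32; the pairs counted for the class include this pair. For one more pair from the class, carry the difference in the gas phase over unchanged; eight times out of ten the difference in the conductor-like model of acetonitrile lies within 1.6 kcal/mol of that; the lower member stays the lower in 165 of 200 pairs that can be ranked; one reaction energy alone shifts by 5.5 kcal/mol in the median, at least double the 0.8 kcal/mol of a difference; the counts compare one setting with the other and give no verdict on the continuum model. This pair's own difference changes by 1.5 kcal/mol between the two settings, within the rule's 1.6 kcal/mol; in the gas phase as in the conductor-like model of acetonitrile, the lower reaction energy belongs to the dimethoxymethyl member.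

How often such an estimate holds was counted on some computed cases of the class; for further cases it may hold less often.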